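`CS(=O)(=O)[N:4]=[N+:6]=[N-:1].COB(OC)[C:8]#[CH:5]`

Exam question: what happens to the barrier and the transition state of this ring closure when the dimethoxyboryl group on C8 of the alkyne is replaced by an isopropyl group?

The two reactions as drawn are `CS(=O)(=O)[N:4]=[N+:6]=[N-:1].COB(OC)[C:8]#[CH:5]>>COB(OC)[c:8]1[n:4](S(C)(=O)=O)[n:6][n:1][cH:5]1` and `CS(=O)(=O)[N:4]=[N+:6]=[N-:1].CC(C)[C:8]#[CH:5]>>CC(C)[c:8]1[n:4](S(C)(=O)=O)[n:6][n:1][cH:5]1`. The azide is identical in both and carries a methylsulfonyl group on N4, while N1 stands at the other end of the azide chain. The alkyne has a hydrogen on C5 in both members. The varied group stands on C8. In the dimethoxyboryl member, the atom bonded to C8 is a boron carrying two methoxy groups. In the isopropyl member, it is a carbon carrying two methyl groups and one hydrogen.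

Two bonds form: N4-C8 and N1-C5. The product has a ring of five atoms: C8, N4, N6, N1 and C5. The change sits directly on an atom that gains a bond, and C5, which gains the other new bond, is its neighbour.

Three questions are open. How high is the barrier in each member? Does the transition state change at N4-C8, the bond on the substituted atom, or at N1-C5, one atom further off? Where does each member end?

For the energies, the setting, unless another is named: electronic energy, ωB97M-V/def2-TZVP//B3LYP-D3(BJ)/def2-SVP, the gas phase, with a barrier measured from the separated molecules. From the dimethoxyboryl member to the isopropyl member the barrier in electronic energy above the separated molecules at ωB97M-V/def2-TZVP//B3LYP-D3(BJ)/def2-SVP in the gas phase goes up by 2.0 kcal/mol, from 15.6 kcal/mol to 17.6 kcal/mol.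

Now the transition states, where the bond orders are of Wiberg's kind, in the IAO basis, at B3LYP-D3(BJ)/def2-SVP. The bond to look at on the substituted atom is N4-C8, and then comes N1-C5. How far has each of them come in the two members, and how evenly do they change? The two members are about the same in the mean share of their change in bond order that the two forming bonds have made, the share of its change in bond order that N4-C8 has made, the share of its change in bond order that N1-C5 has made and the synchronicity, all at the transition state. On the position of the saddle point along the path, the transition state is early in both members.

The end of the step is the ring drawn on the right of each reaction. There, the reaction energy in electronic energy between the separate, relaxed molecules of the two sides at ωB97M-V/def2-TZVP//B3LYP-D3(BJ)/def2-SVP in the gas phase for the dimethoxyboryl member, -63.7 kcal/mol, is higher than that for the isopropyl member, -66.3 kcal/mol.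

One question remains: what do the two barriers look like with the energies taken from the geometry calculation itself? The barrier in electronic energy above the separated molecules at B3LYP-D3(BJ)/def2-SVP in the gas phase for the isopropyl member, 10.7 kcal/mol, is higher than that for the dimethoxyboryl member, 6.7 kcal/mol.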